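I start with the drawing. The whole step is `CC(C)C[C:1]1=[CH:3][O:4][C:7]1(C)C>>CC(C)C[C:1]([CH:3]=[O:4])=[C:7](C)C`. C1 carries the isobutyl group. C3 carries a single hydrogen. C7 carries two methyl groups. O4 stands between C3 and C7. C1 is joined to C3 by the drawn double bond and to C7 by a single bond. C7 has no hydrogen. I trace the skeleton once more: C3 to O4 to C7 to C1 and back to C3. The reactant holds a four-membered ring with one oxygen in it. The product has no ring. Its C3 and O4 make up an aldehyde group. C1 holds that aldehyde carbon, the isobutyl group and a double bond to C7. The two methyl groups stay on C7.

The step drawn here, read from left to right, is a four-electron ring opening of a 2H-oxete.

I read the changes off the two drawings. O4-C7 breaks. C3-C1 drops to a single bond. O4-C3 rises to a double bond. C1-C7 rises to a double bond. No hydrogen moves in the drawing. Nothing on the isobutyl chain changes in the drawing. Each drawn change sits on the ring atoms.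

That settles the structures. What is left is the path, and I need two conventions for it. Unless something else is named, an energy here is an electronic energy at B3LYP-D3(BJ)/def2-SVP in the gas phase and a barrier is counted from the minimum at the reactant end of the path. Also, bond orders are Wiberg bond orders in the IAO basis. Along the path the bonds change in one stage.

I take O4-C7 as the bond to watch. It is the one bond drawn as breaking. Once 4% of the stretch of the path in which the bonds change lies behind, the electronic energy at B3LYP-D3(BJ)/def2-SVP in the gas phase has come to 11.8 kcal/mol above the minimum at the reactant end of the path; O4-C7 measures 1.63 Å (bond order 0.82).

I stay on this bond. At what point has O4-C7 gone through the middle of its change? O4-C7 reaches half of its change at 51% of the stretch of the path in which the bonds change.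

Now the saddle point. Where does the transition state lie? The transition state is reached at 55% of that stretch. How far has the bond change come there? Judged by how far the bond change has come at the transition state, 55% (under 40% early, over 60% late), the transition state is central; the per cent of the stretch says where it lies on the way, which is another measure. How high does the saddle point stand? The climb comes out as a 25.8 kcal/mol barrier above the minimum at the reactant end of the path, in electronic energy at B3LYP-D3(BJ)/def2-SVP in the gas phase, set beside a 29.5 kcal/mol barrier above the minimum at the reactant end of the path, in electronic energy at ωB97M-V/def2-TZVP//B3LYP-D3(BJ)/def2-SVP in the gas phase.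

What does O4-C7 look like there? Once 55% of the stretch of the path in which the bonds change lies behind, the electronic energy at B3LYP-D3(BJ)/def2-SVP in the gas phase has come to 25.8 kcal/mol above the minimum at the reactant end of the path; O4-C7 measures 2.07 Å (bond order 0.43). At 55% of that stretch the path is not yet at its end: the energy there lies 48.3 kcal/mol above the minimum at the product end of the path. The calculation gives a reaction energy of -22.5 kcal/mol between the minima at the two ends of the path, in electronic energy at B3LYP-D3(BJ)/def2-SVP in the gas phase.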